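`[H]/[N:9]=[CH:8]/[O:6][CH:3]1CC1`

How much does the barrier of a step like this one shift from one kind of energy to the other, and what margin do I keep for the next step of its kind?

The ring of atoms in which the bonds change has four members at the saddle point, N9, C8, O6 and C3, and the reaction is drawn as `[H]/[N:9]=[CH:8]/[O:6][CH:3]1CC1>>C1C[CH:3]1[NH:9][CH:8]=[O:6]`. Sorted by what happens to the bonds, this step stands with steps that start from one molecule, from two public data sets, recomputed at one level, in which likewise a carbon-nitrogen bond forms, a carbon-oxygen bond breaks, a carbon-oxygen single bond becomes a double bond and a carbon-nitrogen double bond becomes a single bond. In the steps of one class the same bonds change and the same ones share an atom; the members have at most 9 non-hydrogen atoms.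

Start with the drawing. The reactant is the cyclopropyl ester of formimidic acid: a three-membered carbon ring whose C3 carries O6, and O6 links C3 to C8. C8 bears one hydrogen and a double bond to N9, and N9 bears one hydrogen. C3 bears one hydrogen and its two ring neighbours, both methylene carbons. C3 is the carbon that changes partners, from O6 to N9. The N9-C3 bond forms and the O6-C3 bond breaks. In the same step, C8-O6 rises to a double bond and N9-C8 drops to a single bond. The product is a formamide: the ring carbon C3 now stands on N9, which also bears C8 and its hydrogen, and C8 bears O6 as a carbonyl oxygen.

Measured from the minimum at the reactant end of the path, the two barriers share one level, B3LYP-D3(BJ)/def2-SVP in the gas phase, which also gave geometries and harmonic frequencies; in this class one molecule passes through the saddle point. The zero-point energy is the vibrational energy left at absolute zero; the saddle point's share less the starting point's is added to the electronic barrier. For this step the calculation gives 58.4 kcal/mol in electronic energy and 55.7 kcal/mol with zero-point energy: its correction is -2.7 kcal/mol. 46 of this class's steps give a median correction of -2.1 kcal/mol; their middle four fifths span -3.1 kcal/mol to -1.1 kcal/mol; the step told here lies inside that range. For a further step of the class: its electronic barrier less 2.1 kcal/mol, margin 1.0 kcal/mol: enough in at least four of five counted steps. Tried on this step: 58.4 kcal/mol with 2.1 kcal/mol taken off comes to 56.3 kcal/mol; the calculation gives 55.7 kcal/mol: 0.6 kcal/mol off, inside the margin.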